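Which bonds have to be made and broken in `[CH3:4][OH:1].CC(C)/[CH:8]=[N:3]/C>>[CH2:4]=[O:1].CC(C)[CH2:8][NH:3]C`?

As drawn, from left to right, this step is an uncatalysed transfer of two hydrogens from an alcohol to an imine. H4-C8 forms and H1-N3 forms, while H4-C4 breaks and O1-H1 breaks. The left side holds methanol, whose C4 carries three hydrogens, H4 among them, and whose O1 carries H1. Beside it stands the imine, with a double bond between C8 and N3; C8 also bears an isopropyl group and one hydrogen, and N3 bears a methyl group. H4 passes from C4 to C8, and H1 passes from O1 to N3. The right side holds formaldehyde, where C4-O1 rises to a double bond, and an amine, where C8-N3 drops to a single bond. In that amine, C8 has two hydrogens and N3 has one, the former H1.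

Each reaction energy is taken between the separate, relaxed molecules of the two sides; the energies are electronic, in the gas phase; only the level of the energy changes: the geometries are those of B3LYP-D3(BJ)/def2-SVP. This step's reaction energy is 2.7 kcal/mol at M06-2X/def2-TZVP and 1.4 kcal/mol at ωB97M-V/def2-TZVP: a shift of -1.3 kcal/mol. In this class, with 168 steps counted, the same change of level shifts the reaction energy by -1.2 kcal/mol in the median, by -1.6 kcal/mol to -0.9 kcal/mol in eight of ten; among those counted, this step lies inside that span. As to a further step of the class, the class's rule gives its reaction energy at ωB97M-V/def2-TZVP as the one at M06-2X/def2-TZVP less 1.2 kcal/mol, give or take 0.4 kcal/mol (how far the span above reaches from its median); such a margin covers the move from one level to the other and says nothing of the error left at the second. For this step the rule yields 2.7 kcal/mol less 1.2 kcal/mol, that is 1.5 kcal/mol; the value computed at ωB97M-V/def2-TZVP is 1.4 kcal/mol, a gap of 0.1 kcal/mol, inside the margin.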